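Look with me at the step on the board: `CCOC(=O)[N-:2]/[N+:8](C)=[N:3]/C.CC(=O)[C:5]#[CH:9]>>CCOC(=O)[N:2]1[N:8](C)[N:3](C)[CH:9]=[C:5]1C(C)=O`. On seeing these structures, the forecaster reasoned that the acetyl group on C5 would polarise the alkyne and that C9 would be the electrophilic end, poor in electrons.

As drawn, from left to right, this step is a 1,3-dipolar cycloaddition of an azimine to an alkyne. Partner A is `CCOC(=O)[N-:2]/[N+:8](C)=[N:3]/C`, which bears N2, N3 and N8, and partner B is `[CH:9]#[C:5]C(C)=O`, which bears C5 and C9.

Now read the atoms off the drawing. N2 carries the ethoxycarbonyl group and a formal negative charge. N8 stands in the middle of the chain with a methyl group and a formal positive charge. N3 stands at the far end with a methyl group of its own. Two bonds form: N3-C9 and N2-C5. The drawn product has a five-membered ring.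

Which nitrogen would you send to C9? The forecaster reasoned that the lone pair of N2 would be shared with its carbonyl group. It reasoned that N3 would keep its electron density available, so N3 should attack C9 hard while N2-C5 should close behind it. From that, one would expect a saddle point with N3-C9 fairly short and N2-C5 still long.

And how high should the barrier be? The forecaster argued that a small orbital gap to the conjugated alkyne would keep the climb in check, but that the lost delocalisation in the dipole and the bending of the linear alkyne would add cost. The forecaster concluded that long forming bonds and a nearly intact triple bond would place the transition state early.

Now you can turn to the calculation. Start with the bond to C9: the optimised structure has N3-C9 at 1.94 Å at the transition state. The forecast of 2.10 Å for N3-C9 came out 0.16 Å too long. Next comes the bond to C5, with N2-C5 at 2.40 Å. The forecast of 2.45 Å for N2-C5 came out 0.05 Å too long, which counts as a hit. Where do these two bonds finish? The path closes with N3-C9 at 1.39 Å at the product end of the path and N2-C5 at 1.43 Å.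

How far have the bonds come at the saddle point? You need one convention for that: bond orders are Wiberg bond orders in the IAO basis and charges are IAO charges, at B3LYP-D3(BJ)/def2-SVP. The two new bonds stand at an N3-C9 bond order of 0.44 at the transition state and an N2-C5 bond order of 0.19. In the old framework, the calculation shows an N3-N8 bond order of 1.32 and a C9-C5 bond order of 2.41. N3-C9 has covered 37% of the way to its product bond order, and N2-C5 has covered 19% of the way to its product bond order. The two forming bonds have made 28% of their change in bond order on average. As for the sequence, along the path N3-C9 changes before N2-C5. The path has a single stage. And what of the position of the saddle point on that path? The blind forecast that the transition state would be early holds: the saddle point is early.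

How much charge has crossed between the molecules by then? Partner A has given up 0.10 e of charge at the transition state, and partner B has taken up 0.10 e of charge at the transition state.

That leaves the energy. Energies are given in electronic energy at ωB97M-V/def2-TZVP//B3LYP-D3(BJ)/def2-SVP in the gas phase, unless something else is named, and a barrier is counted from the separated molecules. For the step from end to end, the calculation gives a -68.4 kcal/mol reaction energy in electronic energy between the separate, relaxed molecules of the two sides at ωB97M-V/def2-TZVP//B3LYP-D3(BJ)/def2-SVP in the gas phase. And the climb to the saddle point? With the saddle point and the minima on both sides kept as optimised at B3LYP-D3(BJ)/def2-SVP, the barrier in electronic energy above the separated molecules in the gas phase comes to 5.1 kcal/mol at B3LYP-D3(BJ)/def2-TZVP, 8.1 kcal/mol at M06-2X/def2-TZVP, 3.5 kcal/mol at PBE0-D3(BJ)/def2-TZVP and 7.4 kcal/mol at ωB97M-V/def2-TZVP. The blind forecast of 13.0 kcal/mol for the barrier in electronic energy above the separated molecules at ωB97M-V/def2-TZVP//B3LYP-D3(BJ)/def2-SVP in the gas phase came out 5.6 kcal/mol too high.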